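Every bond stays in place on both sides of the step, and start and end are drawn alike, and that is where my answer to your question about how these amides move begins. Here are `[cH:9]1[c:2](c(ccc1)F)[NH:3][C:1](=[O:7])[C@@H:5]1[N:4]=C(c2ccccc2)c2cc(c(cc2[CH2:6]1)OC1CCCC1)OC`, molecule A, and `[n:12]1[c:15]([NH:11][C:13](=[O:14])[c:10]2cc(Br)ccc2O)sc(n1)-c1ccc(Cl)cc1`, molecule B. The step, each time, is a rotation about the carbon-nitrogen bond of an N-aryl amide. Both drawings carry the same unit at the moving part: a carbonyl carbon with its oxygen, then a nitrogen bearing one hydrogen and an aromatic ring. Behind energies and geometries stands the neural network potential OrbMol v2. The surroundings differ. In molecule A, C1 hangs on C5, a carbon of a partly saturated ring, and N4, the imine nitrogen of that ring, shares the neighbour C5 with C1. N3 carries C2 of a phenyl ring with a fluorine on the ring carbon next to C2. In molecule B, C13 sits directly on C10 of a benzene ring with a hydroxyl group on the neighbouring ring carbon, and N11 carries C15 of an aromatic ring in which C15 is bonded to sulfur and to N12.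

For each molecule, find the carbonyl oxygen first, then see which neighbour of the nitrogen lies on its side. The side of O7 of molecule A is held by C2 at the outset and by H3 at the finish. The torsion angle O7-C1-N3-H3 of molecule A is about 180° at the outset, 70° at the top and about 10° at the finish, and at the outset the dihedral angle O7-C1-N3-C2 of molecule A is about 0°, at the top -60°, at the finish about 180°. At the top C2 and H3 of molecule A straddle the carbonyl plane and lean toward O7. Now look at the axis and at the nitrogen together. C1-N3 of molecule A goes from 1.36 Å at the outset to 1.45 Å at the top and to 1.37 Å at the finish, and the sum of the three bond angles at N3 of molecule A is 360° at the outset, about 340° at the top and 359° at the finish. Next, follow the hydrogen on N3 as it travels relative to the imine. The distance H3···N4 of molecule A goes from 2.0 Å at the outset to 4.3 Å at the top and to 4.1 Å at the finish. The neighbouring bonds take part too. C5-C1 of molecule A turns as well on the way: at the outset the torsion angle C6-C5-C1-O7 of molecule A is about 50°, at the top -113°, at the finish about -30°. N3-C2 of molecule A turns as well on the way: the twist about N3-C2 (zero when flat) of molecule A goes from about 0° at the outset to about 30° at the top and to about 50° at the finish. Now for the energies. The zero is the starting form, in gas-phase electronic energy. The step has to cross a 23.4 kcal/mol barrier for molecule A. One starting conformer of each molecule was followed. Counted from the start, the final form of molecule A is 8.2 kcal/mol higher, and the final form faces a return barrier of molecule A of 15.2 kcal/mol.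

Turn now to the other drawing and read it in the same order. The side of O14 of molecule B is held by C15 at the outset and by H11 at the finish. The dihedral angle O14-C13-N11-H11 of molecule B goes from about -175° at the outset to 75° at the top and to about 5° at the finish, and the torsion angle O14-C13-N11-C15 of molecule B is about 0° at the outset, -59° at the top and about -145° at the finish. At the top C15 and H11 of molecule B straddle the carbonyl plane and lean toward O14. C13-N11 of molecule B reads 1.45 Å at the top, against 1.36 Å at the outset and 1.39 Å at the finish, and the angle sum at N11 of molecule B goes from 360° at the outset to about 340° at the top and to 353° at the finish. Then check the other bonds at the carbonyl carbon. C13-O14 of molecule B is 1.23 Å at the outset, 1.21 Å at the top and 1.22 Å at the finish, and at the outset C13-C10 of molecule B is 1.48 Å, at the top 1.46 Å, at the finish 1.48 Å. The group joined through N11-C15 of molecule B turns as well: the departure from flat about N11-C15 of molecule B is about 5° at the outset, about 35° at the top and about 35° at the finish. The energy ledger lists a 16.4 kcal/mol barrier for molecule B and 8.8 kcal/mol for the reverse step of molecule B. The step of molecule B ends 7.6 kcal/mol above its start. A single way over the top was found for each molecule, and more may exist. Set the two tops side by side, with the amide unit read the same way in each. From molecule B to molecule A the barrier goes up by 7.0 kcal/mol. Both figures come from one procedure, applied to each drawing in turn. The potential stands in for ωB97M-V with def2-TZVPD. Before you credit the gap to the amide unit alone, look back at the drawings: the fluorine-bearing ring, the partly saturated ring and the imine sit on one, and the hydroxyl-bearing ring and the sulfur ring on the other. These molecules differ in more than the groups beside the axis.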